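I read this the way I read any scheme: groups first. Here is the reaction as drawn: `C[Si](C)(C)C[C:8]1=[CH:6][CH:4]=[CH:5][C@H:3]1[SiH3:9]>>C[Si](C)(C)C[C@:8]1([SiH3:9])[CH:6]=[CH:4][CH:5]=[CH:3]1`. The left-hand compound is a carbon ring of five atoms with two double bonds. One ring carbon, C3, is saturated and carries a silyl group, Si9 with its three hydrogens, plus one hydrogen of its own. Next door, C8 is a carbon of the C8-C6 double bond and carries a trimethylsilylmethyl group, a methylene with a trimethylsilyl group on it. C3 has a second neighbour, C5, which is double-bonded to C4. So the silyl group stands one ring bond away from the carbon that bears the other substituent.

Now the right-hand side. C8 holds both substituents and is the saturated ring carbon, while C3 keeps its hydrogen and is part of a double bond to C5. The silyl group has hopped to the neighbouring carbon: Si9-C3 breaks and Si9-C8 forms. The ring reshuffles its double bonds to suit: C3-C5 rises to a double bond, C6-C4 rises to a double bond, C8-C6 drops to a single bond and C4-C5 drops to a single bond. The ring itself stays whole, and the trimethylsilylmethyl group stays put on C8. How high is the climb for this hop?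

Energies are electronic, at B3LYP-D3(BJ)/def2-SVP; the barrier is counted from the minimum at the reactant end of the path; each number in a solvent rests on single points at the gas-phase geometries and is set against the gas phase; 0.5 kcal/mol or less counts as about the same. The bond that has to go, Si9-C3, is on the saturated ring carbon of the reactant. In the calculation the silyl shift from C3 to C8 has a barrier of 14.9 kcal/mol in the gas phase. Reactant and product are isomers, with the same atoms on each side of the arrow. In acetonitrile the conductor-like model leaves the barrier unchanged to the tenth of a kcal/mol and SMD leaves it unchanged to the tenth of a kcal/mol: both count as about the same as in the gas phase. Si9 is the only silicon that changes its neighbours. In toluene the conductor-like model leaves the barrier unchanged to the tenth of a kcal/mol and SMD raises it by 0.1 kcal/mol: both count as about the same as in the gas phase. Between the two solvents in the conductor-like model the barrier differs by 0.0 kcal/mol, which counts as about the same. Charges are IAO charges. The labelled atoms are C3, C4, C5, C6 and C8 of the ring and Si9 of the silyl group: Si9-C3 breaks, Si9-C8 forms, C3-C5 and C6-C4 rise to double bonds, and C8-C6 and C4-C5 drop to single bonds. The labelled atoms bear about as much charge, whatever its sign, at the transition state as at the reactant end of the path. In every 100 steps computed alike whose labelled atoms bear about as much charge, signs aside, at the transition state, acetonitrile in the conductor-like model lowers the barrier in 48, raises it in 17 and leaves it about the same in 35: this step belongs to the 35 with about the same barrier; in SMD acetonitrile leaves this step's barrier about the same.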